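On seeing the two cumulenes, the forecaster thought of a cycloaddition in which one molecule supplies four atoms and the other supplies two. The structures themselves say this much: `[CH2:5]=[C:1]=O` meets `N=[C:9]=[N:4][CH:6]=[O:8]`, and the product `[H]/N=[C:9]1/[CH2:5][C:1](=O)[O:8][CH:6]=[N:4]1` is a six-membered ring. C5-C9 forms and C1-O8 forms, and no bond of either molecule breaks. In the labelled drawing `O=[C:1]=[CH2:5].N=[C:9]=[N:4][CH:6]=[O:8]>>[H]/N=[C:9]1\[N:4]=[CH:6][O:8][C:1](=O)[CH2:5]1` the chain from C9 through N4 and C6 to O8 ends up inside the ring, as do C1 and C5.

The forecaster reasoned that the polarity of the four reacting ends should fix the geometry. It thought of C1 as a strongly electrophilic carbon and of O8 as the most nucleophilic site of the four-atom component. That pairing was expected to be the more advanced one at the transition state, so the contact between C1 and O8 should be the shorter of the two. The forecaster judged the pairing of C5 with C9 to be polarity-matched as well, but it expected this bond to trail and its distance to be considerably longer. As for the energy, the forecaster argued that the opening interaction would amount to a nucleophilic addition to a cumulene and should carry little intrinsic cost. It also expected a strongly exothermic ring closure, so the transition state should come early on the path.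

Names are needed before the computed quantities: partner A is `[CH2:5]=[C:1]=O`, which bears C1 and C5, and partner B is `N=[C:9]=[N:4][CH:6]=[O:8]`, which bears N4, C6, O8 and C9. At the saddle point the reacting atoms form a ring of six atoms. The optimised structure has C5-C9 at 2.16 Å at the transition state, against C5-C9 at 1.51 Å at the product end of the path. For this carbon-carbon contact, the blind forecast of 2.50 Å for C5-C9 at the transition state came out 0.34 Å too long. The other new contact appears in the same geometry with C1-O8 at 2.35 Å, to be set beside C1-O8 at 1.40 Å at the product end of the path. The blind forecast of 2.05 Å for C1-O8 at the transition state came out 0.30 Å too short.

How far have the bonds come at that point? A convention is needed here: by bond order is meant the Wiberg bond order in the IAO basis, by charge the IAO charge, at B3LYP-D3(BJ)/def2-SVP. In these terms the bond order of C5-C9 at the transition state, 0.30, is larger than that of C1-O8, 0.10. Counted as progress, C5-C9 stands at 31% of its change in bond order at the transition state, while C1-O8 stands at 10% of its change in bond order. The blind forecast that C1-O8 would be the more advanced and shorter of the two contacts does not hold. The calculation also finds that on average the two forming bonds stand at 20% of their change in bond order. Regarding the place of the saddle point on the path, the blind forecast that the transition state would be early holds: this is an early transition state.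

The electron flow between the two molecules can be read from the fragment charges: partner A has given up 0.22 e of charge at the transition state. On the orbital side, the gap from the HOMO of partner B to the LUMO of partner A at B3LYP-D3(BJ)/def2-SVP, 6.5 eV, is larger than the gap from the HOMO of partner A to the LUMO of partner B at B3LYP-D3(BJ)/def2-SVP, 5.2 eV.

What remains is the height of the saddle point, and for that energies are given in electronic energy at ωB97M-V/def2-TZVP//B3LYP-D3(BJ)/def2-SVP in the gas phase, unless something else is named, and a barrier is counted from the separated molecules. The cost of reaching the geometry is split unevenly between the molecules, in that the electronic distortion energy of partner A at B3LYP-D3(BJ)/def2-SVP in the gas phase, 4.3 kcal/mol, is smaller than that of partner B, 19.8 kcal/mol. Between the two bent molecules the analysis gives an electronic interaction energy of -16.3 kcal/mol between the two distorted partners at the transition state at B3LYP-D3(BJ)/def2-SVP in the gas phase. At the geometry's own level this leaves a 7.8 kcal/mol barrier in electronic energy above the separated molecules at B3LYP-D3(BJ)/def2-SVP in the gas phase. A single-point energy with another functional yields a 13.1 kcal/mol barrier in electronic energy above the separated molecules at M06-2X/def2-TZVP//B3LYP-D3(BJ)/def2-SVP in the gas phase. The reference treatment arrives at a 13.1 kcal/mol barrier in electronic energy above the separated molecules at ωB97M-V/def2-TZVP//B3LYP-D3(BJ)/def2-SVP in the gas phase. On that quantity, the blind forecast of 14.0 kcal/mol for the barrier in electronic energy above the separated molecules at ωB97M-V/def2-TZVP//B3LYP-D3(BJ)/def2-SVP in the gas phase came out 0.9 kcal/mol too high, which counts as a hit.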